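Look at the drawing with me: `n1cnn2c(c(cc2)CN2CCNCC(C2)=O)c1N[c:9]1[cH:6]c2c(cc1)n(Cc1cc(ccc1)F)nc2.[CH3:4]>>c1c(c2c(ncnn2c1)N[C:9]1[C@@H:6](c2c(n(nc2)Cc2cc(ccc2)F)C=C1)[CH3:4])CN1CC(=O)CNCC1`. What sits around the reacting atoms? C6 carries one hydrogen and stands between C9 and a carbon shared with the five-membered ring. C9 carries the nitrogen of the amino bridge, and that nitrogen carries a fused heteroaromatic bicycle. The methyl radical brings only C4 and its three hydrogens.

What happens here is an addition of a small carbon radical to a carbon of a six-membered aromatic ring.

Which bonds change? C6-C4 forms, and C9-C6 becomes a single bond. In the product C6 bears both the methyl group and its hydrogen, and C9 carries the unpaired electron as drawn.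

What would you expect from these structures? The forecaster reasoned that the barrier would depend mostly on what the six-membered ring gives up and on how well the new radical is stabilised. Attack at C6 should leave the fused five-membered ring intact. The forecaster expected the spin to reach C9, where the nitrogen of the bridge and the heteroaryl on it should stabilise it. The forecaster concluded that the barrier would sit somewhat below that of plain benzene. The forecaster assumed an exothermic step and expected an early transition state with a long forming bond.

So what does the transition state look like? The computed structure shows C6-C4 of length 2.27 Å in the transition state, beside C6-C4 of length 1.54 Å at the product end of the path. The blind forecast of 2.31 Å for C6-C4 at the saddle ended up 0.04 Å too long. Now look inside the ring, where you find C9-C6 measuring 1.38 Å at the path's reactant end, C9-C6 measuring 1.40 Å at the saddle and C9-C6 measuring 1.51 Å at the product end.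

How high is the climb? For the energies, the scale is gas-phase electronic energy, from the isolated molecules. The origin of both energies and geometries is OrbMol v2, a neural network potential. The calculation shows a barrier that comes to 4.7 kcal/mol. The blind forecast of 7.0 kcal/mol for the barrier ended up 2.3 kcal/mol too high. One initial conformer stands behind the barrier.

And where does the step finish? For the whole step, you have a -27.3 kcal/mol reaction energy between the isolated, relaxed molecules of the two sides. The potential imitates ωB97M-V/def2-TZVPD. The energy of the separated reactants was raised by four tenths of a kcal/mol, a correction fitted to DFT on related steps.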